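The forecaster thought first of a carbene insertion running backwards. I hold on to that thought and look at the structures myself.

The reactant is `C[O:5][CH:4]1C[CH2:3]1`. C4 sits in a ring of three carbons. It carries H4 and the methoxy oxygen O5. C3 is a methylene member of the same ring. The product is `C[O+:5]=[C-:4]C[CH3:3]`. The ring is gone. C4-C3 breaks. C4-H4 breaks. C3-H4 forms. C4 keeps two neighbours, O5 and the other ring carbon. It is drawn with a negative formal charge, O5 with a positive one, and O5-C4 rises to a double bond. H4, C4 and C3 are the reacting atoms, a ring of three.

Now the forecaster's reasoning, step by step. The forecaster reasoned that O5 would give a lone pair to the empty orbital on C4. It thought that this would make the carbene less unstable than a plain alkyl one. The forecaster argued that two bonds would be given up for one new bond and a carbene centre, so the product should lie well above the reactant. The reverse insertion was expected to need a climb of its own, because the forecaster judged the carbene less electrophilic. The forecaster concluded that the forward barrier should be the sum of these two contributions, and it should therefore be large.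

On geometry, the forecaster reasoned from the same energy picture. A step that costs so much should have a transition state like its product. The forecaster pictured C4-C3 as essentially broken there. It expected C3-H4 to be largely made yet still stretched, with H4 expected to bridge the two carbons. The transition state should then be late.

That is the forecast. I turn to the calculation.

Geometry comes before energy. I start with the ends of the path. The calculation gives C4-C3 measuring 1.51 Å at the reactant end of the path and C4-H4 measuring 1.10 Å. For the new bond it gives C3-H4 measuring 1.10 Å at the product end of the path. At the saddle point the calculation finds 1.39 Å for C3-H4 and 1.31 Å for C4-H4 and 1.93 Å for C4-C3 at the transition state. H4 stands between its two carbons, and C4-H4 at the transition state, 1.31 Å, is shorter than C3-H4, 1.39 Å.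

What moves in the mode? The calculation gives a single imaginary frequency of 1267i cm-1. Within it, C3-H4 makes up 61% of the stretching of the three forming and breaking bonds in the imaginary mode, and C4-H4 makes up 38% of the stretching of the three forming and breaking bonds in the imaginary mode. For the ring bond, C4-C3 makes up 1% of the stretching of the three forming and breaking bonds in the imaginary mode.

How far have the bonds changed? A convention is needed here: the bond orders are of Wiberg's kind, in the IAO basis and the charges are IAO charges, at B3LYP-D3(BJ)/def2-SVP. By that measure, the three forming and breaking bonds have made 42% of their change in bond order on average at the transition state. The calculation also gives a synchronicity of 0.97 at the transition state, and the path runs in one stage. For the oxygen side it gives a bond order of 1.14 for O5-C4 at the transition state. On the carbene carbon I find a charge of 0.08 e on C4 at the reactant end of the path and a charge of -0.07 e on C4 at the transition state.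

Now the energies. The convention: the level is ωB97M-V/def2-TZVP//B3LYP-D3(BJ)/def2-SVP in the gas phase and the energies are given in electronic energy, unless something else is named; a barrier is counted from the minimum at the reactant end of the path. The calculation gives a 58.4 kcal/mol barrier in electronic energy above the minimum at the reactant end of the path at ωB97M-V/def2-TZVP//B3LYP-D3(BJ)/def2-SVP in the gas phase. Across the whole step it gives a reaction energy of 30.1 kcal/mol in electronic energy between the minima at the two ends of the path at ωB97M-V/def2-TZVP//B3LYP-D3(BJ)/def2-SVP in the gas phase.

I go through the guesses one at a time. On the height of the climb: the blind forecast of 58.0 kcal/mol for the barrier in electronic energy above the minimum at the reactant end of the path at ωB97M-V/def2-TZVP//B3LYP-D3(BJ)/def2-SVP in the gas phase came out 0.4 kcal/mol too low, which counts as a hit. On the new bond to hydrogen: the blind forecast of 1.35 Å for C3-H4 at the transition state came out 0.04 Å too short, which counts as a hit. On the opening ring bond: the forecast of 2.15 Å for C4-C3 came out 0.22 Å too long. On where the saddle point stands along the path: the blind forecast that the transition state would be late does not hold: the transition state is central.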